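`CC(C)c1cc[c:9]([O:6][C:4](C)=[S:3])cc1`

Look with me at two bonds, C9-S3 and C9-O6, in the reaction as drawn: `CC(C)c1cc[c:9]([O:6][C:4](C)=[S:3])cc1>>CC(C)c1cc[c:9]([S:3][C:4](C)=[O:6])cc1`. As drawn, from left to right, this step is a 1,3 shift of an aryl group from oxygen to sulfur in O-aryl thiono compounds. What do you have on the left? You have a neutral molecule built on a benzene ring with two substituents para to each other: an isopropyl group and, at C9, the oxygen O6. O6 links C9 to C4, and C4 carries a methyl group and a double bond to the sulfur S3, which has no other partner. What do you have on the right? You have another neutral molecule, a thioester whose sulfur is attached to the ring. Which bonds are new, and which are gone? C9-S3 forms, and C9-O6 breaks. O6-C4 rises to a double bond, and C4-S3 drops to a single bond. What sits at the reacting atoms? C9 is a ring carbon bearing no hydrogen, with two ring carbons as its neighbours. On the right, S3 links C9 to C4, and O6 is a carbonyl oxygen on C4, with the methyl group as the third partner of C4. A reaction energy is the difference between the reactant and the product, each at its lowest located minimum; the two levels differ in how the energy is computed, not in the structures: the geometries are those of B3LYP-D3(BJ)/def2-SVP; electronic energies in the gas phase are used throughout. This step's reaction energy is -11.0 kcal/mol at M06-2X/def2-TZVP and -12.1 kcal/mol at ωB97M-V/def2-TZVP: the reaction energy shifts by -1.1 kcal/mol. For this class (253 counted steps), the median shift is -1.2 kcal/mol and eight of ten fall between -1.5 kcal/mol and -1.1 kcal/mol; this step is not among those counted; it lies at the upper end of that span. As to a further step of the class, take 1.2 kcal/mol off the value at M06-2X/def2-TZVP, and the result estimates that step's reaction energy at ωB97M-V/def2-TZVP, allowing 0.3 kcal/mol, that span's farthest reach from its median; such a margin covers the move from one level to the other and says nothing of the error left at the second. Worked on this step, -11.0 kcal/mol less 1.2 kcal/mol makes -12.2 kcal/mol; the value computed at ωB97M-V/def2-TZVP is -12.1 kcal/mol, a gap of 0.1 kcal/mol, inside the margin; without the median shift the two values lie 1.1 kcal/mol apart.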